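Which groups sit on or next to the reacting atoms in the step drawn as `CCC[C:1]1=[C:3](C(C)(C)C)[O:2][C:7](=[O:10])[C:6]1=[O:8]>>CCC[C:1]([C:3](C(C)(C)C)=[O:2])=[C:6]=[O:8].[C-:7]#[O+:10]`?

The step drawn here, read from left to right, is a loss of carbon monoxide from a furan-2,3-dione to an alpha-oxoketene.

In `CCC[C:1]1=[C:3](C(C)(C)C)[O:2][C:7](=[O:10])[C:6]1=[O:8]` the ring has five atoms: C1, C3, O2, C7 and C6. C1 carries a propyl group and C3 carries a tert-butyl group, and these two carbons are joined by the ring's carbon-carbon double bond. O2 links C3 to C7. C7 bears O10 as a carbonyl group, and C6 bears O8 in the same way. The two carbonyl carbons are neighbours in the ring, joined by C7-C6, and C6 closes the ring at C1.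

Which bonds break? There are two, and they share C7: O2-C7 breaks and C7-C6 breaks. The ring opens, and C7 leaves with O10 as a separate molecule.

What is that molecule? It is `[C-:7]#[O+:10]`, drawn with a triple bond between C7 and O10, a formal negative charge on C7 and a formal positive charge on O10. C7 bears no other atom.

What happens to the atoms left behind? O2-C3 rises to a double bond, C1-C3 drops to a single bond, and C6-C1 rises to a double bond. The product `CCC[C:1](=[C:6]=[O:8])[C:3](=[O:2])C(C)(C)C` is an open chain with two new features: a ketone at C3, whose carbon bears O2 and the tert-butyl group, and a ketene unit running from C1 through C6 to O8, with the propyl group on C1.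

Geometries from B3LYP-D3(BJ)/def2-SVP; on them electronic energies in the gas phase, barriers from the reactant at its lowest located minimum.

Between B3LYP-D3(BJ)/def2-SVP and B3LYP-D3(BJ)/def2-TZVP this step's barrier moves by -3.6 kcal/mol: from 35.5 kcal/mol to 31.9 kcal/mol.

Eight of ten of the 219 steps of its class computed alike show a move between -4.3 kcal/mol and -2.9 kcal/mol, with a median of -3.4 kcal/mol: this step lies inside that span.

The barrier at B3LYP-D3(BJ)/def2-SVP with the class's median added came within 0.9 kcal/mol of the barrier at B3LYP-D3(BJ)/def2-TZVP in eight of ten or more of these steps: allow for as much on a next step of the class.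

Tried on this step: 32.1 kcal/mol expected, 31.9 kcal/mol found at B3LYP-D3(BJ)/def2-TZVP: off by 0.2 kcal/mol, inside the allowance.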